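Question: for the step `C[C:1](N)([O:3]O)[CH2:5][CH3:8]>>C[C:1](N)([CH3:8])[CH2:5][O:3]O`, how high is the barrier, how long are the two carbon-oxygen contacts at the transition state, and where along the path does that transition state lie?

The forecaster thought at once of a double shift between two neighbouring carbons. The drawn structures show what has to happen. In `[CH3:8][CH2:5][C:1](C)(N)[O:3]O` the carbon C1 carries a methyl group, an amino group, the hydroperoxy group through O3, and the methylene carbon C5, which in turn carries the methyl carbon C8. In `C[C:1]([CH3:8])(N)[CH2:5][O:3]O` the two groups have changed places. C1-O3 breaks and C5-O3 forms, which moves the hydroperoxy group to the methylene carbon. C5-C8 breaks and C1-C8 forms, which moves the methyl group the other way. The reacting atoms C1, O3, C5 and C8 make up a ring of four atoms at the transition state.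

The forecaster reasoned that an exchange of this kind should be costly, since two single bonds would have to be stretched at once while both migrating groups hang between the two carbons. It reasoned that the methyl group would be a reluctant migrator, because it has neither a lone pair nor a pi system to help it across. The amino lone pair on C1 was expected to ease the parting of the oxygen by supporting positive character at that carbon, and the peroxide oxygen was thought to leave readily. The forecaster judged that the methylene carbon, having no helpful substituent, would make the methyl transfer the dearer part of the exchange. From this it expected a very high barrier of the kind it associated with such double shifts. The forecaster assumed that the two transfers would be coupled and roughly even in timing. It therefore expected a central transition state, with the oxygen bridging both carbons at stretched distances that should be close to each other.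

Now to the optimised structures, beginning with the oxygen. The hydroperoxy group starts with C1-O3 measuring 1.46 Å at the reactant end of the path. At the saddle point the calculation finds C1-O3 measuring 2.44 Å at the transition state. The forecast of 2.05 Å for C1-O3 was 0.39 Å too short. On the other side of the bridge, the oxygen approaches the methylene carbon, and the geometry has C5-O3 measuring 1.98 Å; the end value is C5-O3 measuring 1.41 Å at the product end of the path. As to this contact, the blind forecast of 2.00 Å for C5-O3 at the transition state was 0.02 Å too long, which counts as a hit. The methyl carbon is found with C5-C8 measuring 2.03 Å and C1-C8 measuring 2.24 Å. The structure is a true saddle point with a single imaginary frequency of 767i cm-1.

The next matter is how far each bond has come; bond orders are Wiberg bond orders in the IAO basis and charges are IAO charges, at B3LYP-D3(BJ)/def2-SVP. For the parting oxygen, C1-O3 stands at 95% of its change in bond order at the transition state. For its new attachment, C5-O3 stands at 33% of its change in bond order. On the methyl side, C5-C8 stands at 56% of its change in bond order, and C1-C8 stands at 27% of its change in bond order. The two transfers are thus less even in timing than the forecaster assumed, with the oxygen ahead of the methyl group. Over the whole ring, the four forming and breaking bonds have made 53% of their change in bond order on average, and the calculation assigns a synchronicity of 0.71 at the transition state. Regarding the place of the saddle point on the path, the blind forecast that the transition state would be central holds: the transition state is central.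

The charges follow the oxygen as well. The reactant has O3 with a charge of -0.27 e at the reactant end of the path, and the saddle point has O3 with a charge of -0.51 e at the transition state. The carbon it departs from goes from C1 with a charge of 0.34 e at the reactant end of the path to C1 with a charge of 0.29 e at the transition state.

What remains is the energy. A word on convention: what follows is electronic energy at M06-2X/def2-TZVP on geometries from B3LYP-D3(BJ)/def2-SVP in the gas phase wherever nothing else is named, with each barrier counted from the minimum at the reactant end of the path. The two minima are separated by a 10.5 kcal/mol reaction energy in electronic energy between the minima at the two ends of the path at M06-2X/def2-TZVP//B3LYP-D3(BJ)/def2-SVP in the gas phase. The climb to the four-membered saddle point is a barrier in electronic energy above the minimum at the reactant end of the path at M06-2X/def2-TZVP//B3LYP-D3(BJ)/def2-SVP in the gas phase that comes to 92.8 kcal/mol. The blind forecast of 68.0 kcal/mol for the barrier in electronic energy above the minimum at the reactant end of the path at M06-2X/def2-TZVP//B3LYP-D3(BJ)/def2-SVP in the gas phase was 24.8 kcal/mol too low.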